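In `C[O:8][C:2][CH3:1]>>C[O:8][CH:2]=[CH2:1]`, H1-C2 forms. H1-C1 breaks. The step drawn here, read from left to right, is a 1,2-shift of hydrogen in a singlet carbene.

The reactant is an open chain of three carbon atoms and one oxygen atom, with no ring and no formal charge. C2 is the carbene carbon: as drawn, it carries two bonds, one to C1 and one to O8, and bears no hydrogen. C1 is a methyl carbon with three hydrogens, and H1 is one of these three. O8 links C2 to another methyl group, whose carbon has no label, so the carbene carbon bears a methyl group and a methoxy group. The methyl group on O8 is the same in both structures, and its three hydrogens take no part in the reacting bonds.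

The hydrogen that shifts is H1. C1 gives it up and C2 takes it up, and these two carbons are directly bonded in the reactant. The other two hydrogens on C1 stay on C1. C1-C2 rises to a double bond in the same step. C2-O8 is drawn as a single bond on both sides of the arrow. The product is methyl vinyl ether, an isomer of the reactant. Its new features are the H1-C2 bond and the C1-C2 double bond: C2 now bears the former H1, O8 and C1, and C1 is a methylene end with two hydrogens.

Barriers from the reactant at its lowest located minimum, in electronic energy, in the gas phase, on geometries optimised at B3LYP-D3(BJ)/def2-SVP. This step's barrier is 22.1 kcal/mol at B3LYP-D3(BJ)/def2-SVP and 23.5 kcal/mol at B3LYP-D3(BJ)/def2-TZVP: it moves by +1.4 kcal/mol. In its class, 117 steps computed alike, the same change comes to +1.0 kcal/mol in the median and to between +0.3 kcal/mol and +1.8 kcal/mol in eight of ten: this step lies inside that span. A next step of this class computed alike: its barrier at B3LYP-D3(BJ)/def2-SVP plus the class's median, give or take 0.8 kcal/mol, is what to expect at B3LYP-D3(BJ)/def2-TZVP: it held in eight of ten or more of these steps. For this step the sum is 23.1 kcal/mol and the barrier at B3LYP-D3(BJ)/def2-TZVP 23.5 kcal/mol: 0.4 kcal/mol apart, within the allowance; without the median added the miss is 1.4 kcal/mol; this step is one of the 117 steps counted.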